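Bonds to make in `F[C:6]([CH:2]=[C:4]=[O:3])=[O:7].[CH2:1]=[O:9]>>F[C:6]1=[CH:2][C:4](=[O:3])[O:9][CH2:1][O:7]1`: O7-C1 and C4-O9. Bonds to break outright: none as drawn, and everything else is a change of order. The step drawn here, read from left to right, is a [4+2] cycloaddition of an alpha-oxoketene with a carbonyl compound to a 1,3-dioxin-4-one.

Taking the partners one at a time, for my own later reference. The ketene partner, `[O:3]=[C:4]=[CH:2][C:6](=[O:7])F`, carries a chain of three carbons. C6 is the acyl fluoride carbon: it bears the fluorine, O7 as its carbonyl oxygen, and C2. C2 is the middle carbon and bears the one hydrogen of this molecule. C4 is the ketene carbon, drawn with double bonds to C2 and to O3, and it bears no substituent. The reacting stretch of this partner is four atoms long: O7, C6, C2, C4, with O7 and C4 as its two ends. The carbonyl partner, `[CH2:1]=[O:9]`, is formaldehyde: C1 bears two hydrogens and O9, with no other group at either reacting atom.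

Now the pairing. O7-C1 joins the acyl oxygen to the formaldehyde carbon. C4-O9 joins the ketene carbon to the formaldehyde oxygen. C1-O9 drops to a single bond, O7-C6 drops to a single bond, and C2-C4 drops to a single bond. C6-C2 rises to a double bond. O3 is drawn as a carbonyl oxygen on C4 on both sides of the arrow.

New in `[O:3]=[C:4]1[CH:2]=[C:6](F)[O:7][CH2:1][O:9]1` is a six-membered ring holding two oxygens: C1 is now a methylene between O7 and O9, C4 is a ring carbonyl carbon, and C6 is a ring alkene carbon bearing the fluorine.

Electronic energies in the gas phase, barriers from the complex of the two partners; both levels on geometries from B3LYP-D3(BJ)/def2-SVP. Counted from the separated molecules this step's barrier at M06-2X/def2-TZVP is 5.4 kcal/mol: the two first bind to a complex 4.4 kcal/mol below them, and it is from that complex that the climb to the saddle point starts; so the barriers here count from it. From M06-2X/def2-TZVP to ωB97M-V/def2-TZVP this step's barrier goes from 9.8 kcal/mol to 9.1 kcal/mol: by -0.7 kcal/mol. The 248 steps of its class computed alike show -1.1 kcal/mol in the median for that change, eight of ten between -1.5 kcal/mol and -0.7 kcal/mol: this step lies at the upper edge of that span. A next step of this class computed alike: its barrier at M06-2X/def2-TZVP plus the class's median, give or take 0.4 kcal/mol, is what to expect at ωB97M-V/def2-TZVP: it held in eight of ten or more of these steps. For this step too the sum came within the allowance: 8.7 kcal/mol, 0.4 kcal/mol from its barrier at ωB97M-V/def2-TZVP; without the median added the miss is 0.7 kcal/mol; this step is one of the 248 steps counted.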